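`[H]/N=[CH:8]\[CH:7]=[C:3](\CN)[O:1]C`

The ring of atoms in which the bonds change holds four atoms at the saddle point, O1, C3, C7 and C8, in the reaction `[H]/N=[CH:8]\[CH:7]=[C:3](\CN)[O:1]C>>[H]/N=[CH:8]\[O:1]C.NC[C:3]#[CH:7]`. The steps of one class all share one pattern of changing bonds between the same elements; in this step a carbon-oxygen bond forms, a carbon-carbon bond breaks, a carbon-oxygen bond breaks and a carbon-carbon double bond becomes a triple bond; the members are steps that start from one molecule, taken from a public data set and computed anew. The class takes in which changing bonds share an atom and leaves out all else in a structure; in size the members go up to 10 non-hydrogen atoms.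

What is the starting molecule? It is an open chain, `[H]/N=[CH:8]\[CH:7]=[C:3](\CN)[O:1]C`. At one end of the reacting stretch stands C8, which carries one hydrogen and a double bond to a nitrogen bearing a hydrogen of its own. A single bond joins C8 to C7, which carries one hydrogen and a double bond to C3. C3 bears an aminomethyl group and the oxygen O1, and O1 carries a methyl group.

Which bonds change? C8-O1 forms, linking the oxygen to the imine carbon. C7-C8 breaks and C3-O1 breaks in the same step, and C3-C7 rises to a triple bond.

What is new in the products? The step yields two molecules. In `[H]/N=[CH:8]\[O:1]C`, C8 now bears O1 as well as its hydrogen and its imine nitrogen. In `[CH:7]#[C:3]CN`, C3 and C7 share the new triple bond, with the aminomethyl group on C3 and one hydrogen on C7.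

One level throughout, B3LYP-D3(BJ)/def2-SVP, gas phase, geometries and harmonic frequencies included; in this class one molecule passes through the saddle point; each barrier is taken from the minimum at the reactant end of the path. Vibrations keep half a quantum each even at absolute zero: the zero-point energy; its change on the way to the saddle point goes into the barrier. With zero-point energy the barrier of this step reads 89.2 kcal/mol, in electronic energy 93.3 kcal/mol: they differ by the correction, -4.1 kcal/mol. Over 78 counted steps of the class: a median correction of -3.4 kcal/mol, -4.2 kcal/mol to -2.4 kcal/mol for four in five; this step's correction lies inside that range. For a further step of the class: its electronic barrier less 3.4 kcal/mol, margin 1.0 kcal/mol: enough in at least four of five counted steps. Here: 93.3 kcal/mol less 3.4 kcal/mol leaves 89.9 kcal/mol, against 89.2 kcal/mol computed: 0.7 kcal/mol apart, inside the margin.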